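What the forecaster had: the structures, the bonds that change, the level, the medium and the question. What it lacked: any number from the calculation.

The step as drawn: `O=[c:9]1[o:7][n:3][c:8](-[c:6]2ccc(-c3ccc(Cl)cc3)o2)[o:5]1>>O=[C:9]=[O:7].Clc1ccc(-c2cc[c:6]([N:3]=[C:8]=[O:5])o2)cc1`. As drawn, from left to right, this step is a loss of carbon dioxide from a dioxazolone to an isocyanate (the Lossen type).

Reading the drawing first. The five-membered ring runs C8, O5, C9, O7, N3 and back to C8, with an exocyclic oxygen double-bonded to C9. C8 carries a furan ring through C6, and that furan also bears a chlorophenyl group. Three bonds break, C6-C8, N3-O7 and C9-O5, and one forms, C6-N3. C9 leaves with O7 and its exocyclic oxygen as carbon dioxide, while C8, N3 and O5 end up as the isocyanate group on C6.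

The forecaster reasoned that carbon dioxide would leave while the furyl group slipped from C8 to N3, all in one concerted event. It argued that the pi system of the furan should support a bridging arrangement, with C6 bonded partly to both C8 and N3. The forecaster thought the weak nitrogen-oxygen bond and the stable carbon dioxide would supply the driving force. It expected a cost all the same, since the ring would have to distort and the old bonds would be breaking before the new carbon-nitrogen bond could compensate. The forecaster concluded that the step would need heating, and that it would still run cleanly. At the transition state the forecaster expected C6-N3 to be partly formed. It expected C6-C8 to be noticeably stretched but still a bond. The forecaster reasoned that making and breaking would have come about equally far, and that the transition state would be central.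

First a convention: unless something else is named, an energy here is an electronic energy at ωB97M-V/def2-TZVP on geometries from B3LYP-D3(BJ)/def2-SVP in the gas phase and a barrier is counted from the minimum at the reactant end of the path. The calculation gives a barrier of 42.9 kcal/mol above the minimum at the reactant end of the path, in electronic energy at ωB97M-V/def2-TZVP//B3LYP-D3(BJ)/def2-SVP in the gas phase. The blind forecast of 33.0 kcal/mol for the barrier in electronic energy above the minimum at the reactant end of the path at ωB97M-V/def2-TZVP//B3LYP-D3(BJ)/def2-SVP in the gas phase turned out 9.9 kcal/mol too low. Across the whole step comes a reaction energy of -43.2 kcal/mol between the minima at the two ends of the path, in electronic energy at ωB97M-V/def2-TZVP//B3LYP-D3(BJ)/def2-SVP in the gas phase.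

Now the geometry, starting with the new bond. The optimised structures have C6-N3 at 1.36 Å at the product end of the path and C6-N3 at 2.08 Å at the transition state. The forecast of 2.05 Å for C6-N3 turned out 0.03 Å too short, which counts as a hit.

The bond to be lost comes next. It starts with C6-C8 at 1.44 Å at the reactant end of the path and then stands at C6-C8 at 1.49 Å at the transition state. The forecast of 1.70 Å for C6-C8 turned out 0.21 Å too long.

The ring opens from N3-O7 at 1.41 Å at the reactant end of the path and C9-O5 at 1.38 Å. The saddle point has N3-O7 at 1.95 Å at the transition state and C9-O5 at 1.96 Å.

How far each bond has come needs another convention: bond orders are Wiberg bond orders in the IAO basis and charges are IAO charges, at B3LYP-D3(BJ)/def2-SVP. The saddle point carries a C6-N3 bond order of 0.22 at the transition state and a C6-C8 bond order of 0.90. The bond order of N3-O7 at the transition state, 0.35, is larger than that of C9-O5, 0.29. The two bonds that stay in the fragments carry an O7-C9 bond order of 1.62 at the transition state and a C8-O5 bond order of 1.43. O5 carries -0.29 e on O5 at the reactant end of the path and then -0.44 e on O5 at the transition state. O7 carries -0.21 e on O7 at the reactant end of the path and then -0.33 e on O7 at the transition state.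

On the course of the path, the path runs in one stage. Within it, along the path C9-O5 and N3-O7 change together. Of the other pairs, along the path N3-O7 changes before C6-N3, and along the path C9-O5 changes before C6-C8.

Bond by bond at the saddle point: N3-O7 stands at 65% of its change in bond order at the transition state, and C9-O5 stands at 70% of its change in bond order. Of the other two, C6-N3 stands at 19% of its change in bond order, and C6-C8 stands at 18% of its change in bond order. This pair is about level, but breaking as a whole has come further than making, rather than about equally far as forecast. The four forming and breaking bonds have made 43% of their change in bond order on average. The blind forecast that the transition state would be central holds: this is a central transition state.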